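Notes on this one, groups at the reacting atoms as drawn in `C[CH:8](C)[CH2:6][O:2][C:3](C(F)(F)F)=[O:5]>>C[C:8](C)=[CH2:6].FC(F)(F)[C:3](=[O:2])[OH:5]`: C8 carries two methyl groups and H8, its neighbour C6 is a methylene end bound to O2, and C3, the carboxyl carbon between O2 and O5, carries the trifluoromethyl group.

The step drawn here, read from left to right, is an ester pyrolysis (syn elimination of an acid from a carboxylic or carbonic ester).

On the left stands one molecule, `C[CH:8](C)[CH2:6][O:2][C:3](=[O:5])C(F)(F)F`, isobutyl trifluoroacetate: O2 is the ester oxygen, joined to both C6 and C3, and O5 is the carbonyl oxygen on C3. On the right stand two molecules. `[CH2:6]=[C:8](C)C` is isobutene, holding C8 and C6; `[O:2]=[C:3]([OH:5])C(F)(F)F` is trifluoroacetic acid, holding C3, O2, O5 and H8.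

Bond by bond now. H8 passes from C8 to O5: H8-C8 breaks and H8-O5 forms. C6-O2 breaks as well, and C8-C6 rises to a double bond. On the carboxyl carbon the two oxygens trade roles: O2-C3 rises to a double bond, and C3-O5 drops to a single bond. At the transition state the reacting atoms form a ring of six atoms: C8, C6, O2, C3, O5 and H8.

Reaction energies are differences between the separate, relaxed molecules of the two sides; both levels are run on one set of geometries, from B3LYP-D3(BJ)/def2-SVP; all energies are electronic energies in the gas phase.

The reaction energy of this step is 19.6 kcal/mol at B3LYP-D3(BJ)/def2-SVP, 16.9 kcal/mol at ωB97M-V/def2-TZVP: the reaction energy shifts by -2.7 kcal/mol.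

In this class, with 220 steps counted, the median shift is -2.0 kcal/mol and eight of ten fall between -3.3 kcal/mol and -0.9 kcal/mol; this step is among those counted and lies inside that span.

For a further step in this class, the class's rule gives its reaction energy at ωB97M-V/def2-TZVP as the one at B3LYP-D3(BJ)/def2-SVP less 2.0 kcal/mol; the margin is 1.3 kcal/mol, as far as that span reaches from the median; what the margin covers is the shift's spread among the counted steps, not the error of either level.

On this step: 19.6 kcal/mol less 2.0 kcal/mol gives 17.6 kcal/mol, against 16.9 kcal/mol at ωB97M-V/def2-TZVP, a gap of 0.7 kcal/mol, inside the margin.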